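Read the drawing first: `C[C:1](=O)[O:6]/[C:4](C)=[CH:8]\[C:3](c1cccc(F)c1)=[O:7]>>C[C:1](=O)[O:7]/[C:3](c1cccc(F)c1)=[CH:8]\[C:4](C)=[O:6]`. On the left, C1 is the carbonyl carbon of an acetyl group, and it is bonded to O6. O6 sits on C4, which also carries a methyl group and is double-bonded to C8. C8 bears one hydrogen and is joined to C3, which carries a phenyl ring with one fluorine on it and the carbonyl oxygen O7. On the right, the acetyl group stands on O7, the methyl group stays on C4 and the ring stays on C3.

What must change? O7-C1 forms and O6-C1 breaks. C3-C8 rises to a double bond and C8-C4 drops to a single bond. C4-O6 rises to a double bond and O7-C3 drops to a single bond. The step drawn here, read from left to right, is a 1,5-shift of an acyl group between the two oxygens of an enol ester of a 1,3-dicarbonyl compound.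

The saddle point and the minima on both sides were optimised at B3LYP-D3(BJ)/def2-SVP in the gas phase. That leaves three open questions. How high is the barrier there? What does each further level give on those optimised structures? How far does each of those numbers stand from the first one?

Energies are given in electronic energy at B3LYP-D3(BJ)/def2-SVP in the gas phase, unless something else is named, and a barrier is counted from the reactant at its lowest located minimum. The optimised saddle point stands at a 12.0 kcal/mol barrier in electronic energy above the reactant at its lowest located minimum at B3LYP-D3(BJ)/def2-SVP in the gas phase. What do single points on these structures say? One of them comes to a 12.2 kcal/mol barrier in electronic energy above the reactant at its lowest located minimum at B3LYP/def2-SVP//B3LYP-D3(BJ)/def2-SVP in the gas phase. And with another basis set? That single point brings an 11.5 kcal/mol barrier in electronic energy above the reactant at its lowest located minimum at B3LYP/6-31G(d)//B3LYP-D3(BJ)/def2-SVP in the gas phase. Does the number depend on the choice of functional? The next single point has an 11.5 kcal/mol barrier in electronic energy above the reactant at its lowest located minimum at PBE0-D3(BJ)/def2-TZVP//B3LYP-D3(BJ)/def2-SVP in the gas phase. Two more remain to be checked. One of them yields a 15.5 kcal/mol barrier in electronic energy above the reactant at its lowest located minimum at M06-2X/6-311+G(d,p)//B3LYP-D3(BJ)/def2-SVP in the gas phase. The last gives a 14.7 kcal/mol barrier in electronic energy above the reactant at its lowest located minimum at ωB97X-D/def2-SVP//B3LYP-D3(BJ)/def2-SVP in the gas phase.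

Now the two ends of the path: how do the two sides stand against each other? The optimised minima give a reaction energy of 0.3 kcal/mol in electronic energy between the separate, relaxed molecules of the two sides at B3LYP-D3(BJ)/def2-SVP in the gas phase. The single points bring a reaction energy of 0.8 kcal/mol in electronic energy between the separate, relaxed molecules of the two sides at B3LYP/def2-SVP//B3LYP-D3(BJ)/def2-SVP in the gas phase and a reaction energy of 0.6 kcal/mol in electronic energy between the separate, relaxed molecules of the two sides at B3LYP/6-31G(d)//B3LYP-D3(BJ)/def2-SVP in the gas phase. Next come a reaction energy of 0.2 kcal/mol in electronic energy between the separate, relaxed molecules of the two sides at PBE0-D3(BJ)/def2-TZVP//B3LYP-D3(BJ)/def2-SVP in the gas phase, a reaction energy of 0.2 kcal/mol in electronic energy between the separate, relaxed molecules of the two sides at M06-2X/6-311+G(d,p)//B3LYP-D3(BJ)/def2-SVP in the gas phase and a reaction energy of 0.7 kcal/mol in electronic energy between the separate, relaxed molecules of the two sides at ωB97X-D/def2-SVP//B3LYP-D3(BJ)/def2-SVP in the gas phase.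

That leaves the third question, the distance of each barrier from the first number, taken in the same sequence. Set against B3LYP-D3(BJ)/def2-SVP, B3LYP/def2-SVP//B3LYP-D3(BJ)/def2-SVP moves the barrier, counted from the reactant at its lowest located minimum, by 0.1 kcal/mol, which counts as about the same, both in electronic energy in the gas phase. Next, set against B3LYP-D3(BJ)/def2-SVP, B3LYP/6-31G(d)//B3LYP-D3(BJ)/def2-SVP moves the barrier, counted from the reactant at its lowest located minimum, by 0.5 kcal/mol, which counts as about the same, both in electronic energy in the gas phase. For the third single point, set against B3LYP-D3(BJ)/def2-SVP, PBE0-D3(BJ)/def2-TZVP//B3LYP-D3(BJ)/def2-SVP moves the barrier, counted from the reactant at its lowest located minimum, by 0.5 kcal/mol, which counts as about the same, both in electronic energy in the gas phase. With the fourth, set against B3LYP-D3(BJ)/def2-SVP, M06-2X/6-311+G(d,p)//B3LYP-D3(BJ)/def2-SVP raises the barrier, counted from the reactant at its lowest located minimum, by 3.5 kcal/mol, both in electronic energy in the gas phase. Finally, set against B3LYP-D3(BJ)/def2-SVP, ωB97X-D/def2-SVP//B3LYP-D3(BJ)/def2-SVP raises the barrier, counted from the reactant at its lowest located minimum, by 2.7 kcal/mol, both in electronic energy in the gas phase.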